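The bonds to make and to break come straight off the labelled drawing: `[CH:3]#[N+:2][NH-:1].N#CC/[N:9]=[CH:7]/c1ccccc1>>N#CC[N:9]1[CH:3]=[N:2][NH:1][C@H:7]1c1ccccc1`. As drawn, from left to right, this step is a 1,3-dipolar cycloaddition of a nitrile imine to an imine. On the left stand two separate molecules. One of them, `[CH:3]#[N+:2][NH-:1]`, is a chain of three heavy atoms: C3 carries one hydrogen and is triple-bonded to N2, which bears a formal plus charge, and N1 at the far end carries one hydrogen and a formal minus charge. The partner, `N#CC/[N:9]=[CH:7]/c1ccccc1`, has its carbon-nitrogen double bond between N9 and C7, with the phenyl ring on C7 and a methylene group bearing the cyano group on N9. On the right stands one molecule, `N#CC[N:9]1[CH:3]=[N:2][NH:1][C@H:7]1c1ccccc1`, with a ring of five atoms running N9, C3, N2, N1, C7. Two bonds are new: C3-N9 forms between the end carbon of the three-atom chain and the imine nitrogen, and N1-C7 forms between the negatively charged nitrogen and the imine carbon. No drawn link comes apart altogether. C3-N2 drops to a double bond, and N9-C7 drops to a single bond. The formal charges on N2 and N1 are gone in the product. C7 is drawn there as a defined stereocentre. Throughout this class two molecules become one; both reaction energies are differences between the separate, relaxed molecules of the two sides, product side less reactant side; the level is B3LYP-D3(BJ)/def2-SVP in the gas phase, for geometries and harmonic frequencies too. For this step the calculation gives a reaction energy of -55.3 kcal/mol in electronic energy and of -49.5 kcal/mol with zero-point energy: its correction is +5.8 kcal/mol. Zero-point energy is what vibrations hold even at absolute zero; two molecules end as one, so free motion has turned into further vibrations, and the product side holds more zero-point energy. Across all classes, over 22,029 computed steps in which two molecules become one (none larger than 28 non-hydrogen atoms), the median correction is +4.5 kcal/mol, four in five from +3.4 kcal/mol to +5.6 kcal/mol; for a similar step of a class not counted here: add 4.5 kcal/mol to its electronic reaction energy; margin 1.1 kcal/mol. That count is mostly of cycloadditions, though, and a whole class of any kind can lie outside its margin. Within the class, over 49 counted steps, the correction has its median at +5.3 kcal/mol; +4.6 kcal/mol to +6.3 kcal/mol holds four of five; this step lies inside that range. Knowing the class sharpens the estimate: add 5.3 kcal/mol to the electronic reaction energy of a further step to reach the one with zero-point energy, margin 1.0 kcal/mol, as far as that range reaches from the median; the margins told here describe the correction's spread, not the reaction energy's accuracy. This step by the coarser rule: -50.8 kcal/mol, against -49.5 kcal/mol from the calculation, a gap of 1.3 kcal/mol, outside that rule's margin of 1.1 kcal/mol. The class's rule yields -55.3 kcal/mol plus 5.3 kcal/mol, that is -50.0 kcal/mol, and leaves 0.5 kcal/mol to the computed -49.5 kcal/mol: inside the class's margin of 1.0 kcal/mol; the nearer estimate is the class's.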